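What has to happen in `C[S@@:1]([CH2:8][CH3:3])=[N:9]S(=O)(=O)c1ccc(Br)cc1>>[CH2:3]=[CH2:8].C[S:1][NH:9]S(=O)(=O)c1ccc(Br)cc1`, and how far does its barrier depend on the calculation?

Start with the bonds that have to be made and broken: H3-N9 forms, while H3-C3 and C8-S1 break. As drawn, from left to right, this step is a syn elimination of a sulfilimine over five centres, the nitrogen taking the beta hydrogen, giving an alkene and a sulfenamide. The reactant is a sulfilimine. S1 carries a methyl group, an ethyl group and a double bond to N9, and the drawing gives it a defined configuration. In the ethyl group, C8 is the methylene carbon on S1, and C3 is the terminal carbon, with H3 among its three hydrogens. The reacting atoms lie in one chain of the reactant, running H3, C3, C8, S1, N9. N9 bears no hydrogen here; its other neighbour is a sulfonyl sulfur with two oxygens and a benzene ring, and that ring carries bromine para to the sulfonyl group. Two molecules come out. C3-C8 rises to a double bond in ethene, each carbon now bearing two hydrogens. The other product is the sulfenamide, in which S1 has two neighbours, the methyl group and N9, and the sulfur-nitrogen link is drawn single. N9 now bears the former H3 and the sulfonyl group, and the configuration drawn at S1 is gone.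

The geometries come from B3LYP-D3(BJ)/def2-SVP; the barriers, electronic energies in the gas phase, count from the reactant at its lowest located minimum. +1.7 kcal/mol: by so much this step's barrier moves from M06-2X/def2-TZVP, 33.8 kcal/mol, to ωB97M-V/def2-TZVP, 35.5 kcal/mol. The median move among 95 steps of its class computed alike is +1.2 kcal/mol; between +0.8 kcal/mol and +1.6 kcal/mol fall eight of ten moves: this step lies over the upper end of that span. Take what M06-2X/def2-TZVP gives for the barrier of a next step computed alike, add the class's median, and the result estimates the ωB97M-V/def2-TZVP barrier within an allowance of 0.4 kcal/mol: for eight of ten or more of the counted steps the allowance was enough. With no median added, this step's two barriers, 33.8 kcal/mol and 35.5 kcal/mol, are 1.7 kcal/mol apart; the median puts the sum at 35.0 kcal/mol, a distance of 0.5 kcal/mol: outside the allowance. This step is one of the 95 steps counted.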